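In the reactant `CC(=O)/[CH:8]=[CH:3]/[CH2:9][SiH:4](C)C`, the silicon atom Si4 carries one hydrogen and two methyl groups and is bonded to the methylene carbon C9. C9 is bonded to C3, C3 is double-bonded to C8, and C8 bears an acetyl group. The whole change is drawn as `CC(=O)/[CH:8]=[CH:3]/[CH2:9][SiH:4](C)C>>CC(=O)[C@@H:8]([CH:3]=[CH2:9])[SiH:4](C)C`. As drawn, from left to right, this step is a 1,3-silyl shift of an allylsilane. Si4-C9 breaks and Si4-C8 forms, so the silicon atom passes from one end of the three-carbon chain C9, C3, C8 to the other. In the drawn product, C9-C3 has become a double bond and C3-C8 a single bond. C8 now carries the acetyl group, the silyl group, a vinyl group and one hydrogen. The transition state is s-cis: the oxygen of the carbonyl group on C8 stands on the same side of its bond to C8 as the double bond C3-C8.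

How high does this saddle point lie, and what is the barrier counted from? One saddle point can be quoted as several numbers, all correct. Here, barriers are counted from the reactant at its lowest located minimum; unless something else is named they are given in electronic energy, in the gas phase, at ωB97M-V/def2-TZVP//B3LYP-D3(BJ)/def2-SVP. For this silyl shift the calculation arrives at a barrier in electronic energy above the reactant at its lowest located minimum at ωB97M-V/def2-TZVP//B3LYP-D3(BJ)/def2-SVP in the gas phase that comes to 42.3 kcal/mol.

What do other levels give on the same geometries? Side by side, with the saddle point and the minima on both sides kept as optimised at B3LYP-D3(BJ)/def2-SVP, the barrier in electronic energy above the reactant at its lowest located minimum in the gas phase comes to 42.9 kcal/mol at B3LYP-D3(BJ)/def2-SVP, 41.7 kcal/mol at B3LYP-D3(BJ)/def2-TZVP, 45.0 kcal/mol at ωB97X-D/6-311+G(d,p), 43.8 kcal/mol at ωB97X-D/def2-TZVP and 42.3 kcal/mol at ωB97M-V/def2-TZVP. Each value can also be set against the level that produced the geometries. For the first comparison, in electronic energy in the gas phase, the change from B3LYP-D3(BJ)/def2-SVP to B3LYP-D3(BJ)/def2-TZVP//B3LYP-D3(BJ)/def2-SVP lowers the barrier, counted from the reactant at its lowest located minimum, by 1.2 kcal/mol. The second comparison runs as follows: in electronic energy in the gas phase, the change from B3LYP-D3(BJ)/def2-SVP to ωB97X-D/6-311+G(d,p)//B3LYP-D3(BJ)/def2-SVP raises the barrier, counted from the reactant at its lowest located minimum, by 2.1 kcal/mol. For the third, in electronic energy in the gas phase, the change from B3LYP-D3(BJ)/def2-SVP to ωB97X-D/def2-TZVP//B3LYP-D3(BJ)/def2-SVP moves the barrier, counted from the reactant at its lowest located minimum, by 0.8 kcal/mol, which counts as about the same.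

Continuum solvent models come last, with two models for each of two solvents. For the first solvent, going from the gas phase to a conductor-like polarizable continuum model of acetonitrile at B3LYP-D3(BJ)/def2-SVP, in electronic energy, lowers the barrier, counted from the reactant at its lowest located minimum, by 1.6 kcal/mol. With its second model, going from the gas phase to the SMD (solvation model based on density) continuum model of acetonitrile at B3LYP-D3(BJ)/def2-SVP, in electronic energy, moves the barrier, counted from the reactant at its lowest located minimum, by 0.9 kcal/mol, which counts as about the same. The other solvent is treated in the same two ways. In the first of them, going from the gas phase to a conductor-like polarizable continuum model of toluene at B3LYP-D3(BJ)/def2-SVP, in electronic energy, moves the barrier, counted from the reactant at its lowest located minimum, by 0.8 kcal/mol, which counts as about the same. In the second, going from the gas phase to the SMD (solvation model based on density) continuum model of toluene at B3LYP-D3(BJ)/def2-SVP, in electronic energy, moves the barrier, counted from the reactant at its lowest located minimum, by 0.0 kcal/mol, which counts as about the same.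

Where does the step lead? The path shows a reaction energy in electronic energy between the minima at the two ends of the path at B3LYP-D3(BJ)/def2-SVP in the gas phase that comes to 2.3 kcal/mol. The step has a reaction energy in electronic energy between the minima at the two ends of the path at ωB97M-V/def2-TZVP//B3LYP-D3(BJ)/def2-SVP in the gas phase that comes to 1.2 kcal/mol.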